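Start with what sits on the reacting atoms in `C[c:8]1[cH:5][cH:1]c(=O)o[cH:7]1.Br[C:9]#[CH:6]>>C[C:8]1=[CH:5][C@H:1]2C(=O)O[C@@H:7]1[C:9](Br)=[CH:6]2`. As drawn, from left to right, this step is a Diels-Alder reaction of a 2-pyrone with an alkyne. The pyrone, `C[c:8]1[cH:5][cH:1]c(=O)o[cH:7]1`, is a six-membered ring of five carbons and one oxygen, with a carbonyl group on the carbon beside that ring oxygen. Its two reacting carbons are C1 and C7, three bonds apart whichever way one goes round the ring. C1 bears a hydrogen and is bonded directly to the carbonyl carbon. C7 also bears a hydrogen; it is bonded to the ring oxygen on one side and to C8 on the other. C8 carries the methyl group, so that group stands on a direct neighbour of C7. C5 bears a hydrogen and links C8 to C1. The alkyne, `Br[C:9]#[CH:6]`, is two carbons joined by a triple bond: C9 bears the bromine and C6 bears a hydrogen.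

Two bonds form, C1-C6 and C7-C9. As drawn, the alkyne carbon with the hydrogen, C6, joins the pyrone carbon beside the carbonyl group, C1. The alkyne carbon with the bromine, C9, joins the pyrone carbon that holds the ring oxygen, C7. Within the pyrone, C5-C8 rises to a double bond, while C1-C5 drops to a single bond and C8-C7 drops to a single bond. In the alkyne part, C6-C9 drops from the triple bond to a double bond, and the bromine stays on C9.

The drawn reaction breaks nothing. The carbonyl carbon and the ring oxygen stay in the molecule and end up as a bridge in the product, `C[C:8]1=[CH:5][C@H:1]2C(=O)O[C@@H:7]1[C:9](Br)=[CH:6]2`. C1 and C7 are its two bridgeheads, each still bearing its hydrogen. Three bridges link them: the carbonyl carbon with the ring oxygen, C5 with C8 and its methyl group, and C6 with C9 and its bromine. The bromine and the methyl group thus stand on the two carbons that flank C7.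

At B3LYP-D3(BJ)/def2-SVP in the gas phase: electronic energies, counted from the complex of the two partners; a bond's progress is the share made of its change in Wiberg bond order between the path's two ends. 24.1 kcal/mol up to the saddle point, -38.4 kcal/mol from end to end of the path. The saddle point in numbers: C1-C6 2.35 Å (bond order 0.28) and C7-C9 2.20 Å (bond order 0.33). The 375 steps of its class, computed alike, have a median of 33% for how far the two forming bonds have come at the saddle point, and eight of ten lie between 31% and 34%; here it is 31% on the mean: this step lies at the lower edge of that span, within a point of its end. Of these steps the half with a reaction energy of -32.2 kcal/mol or under has its saddle points at a median of 32%, the other half at 34%: in this class the bonds have come less far at the saddle points of the more downhill steps; this step is of the more downhill half. Beside two other classes computed alike, from the most downhill on, each with its median reaction energy and the median of how far the bonds have come at its saddle points: a Diels-Alder reaction with an alkyne as the dienophile, 78 steps: -54.9 kcal/mol, 29%; this step's class, 375 steps: -32.2 kcal/mol, 33%; a retro-hetero-Diels-Alder loss of sulfur dioxide from a sultine to a diene, 276 steps: +7.3 kcal/mol, 55%. A next step of this step's class has 2 points to allow for around the class's median: eight of ten or more of its steps keep within that; less far the more downhill that next step is.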